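What comes to mind first on seeing `CCC[N:1](C)C.C#C[CH2:6][Br:4]>>C#C[CH2:6][N+:1](C)(C)CCC.[Br-:4]`? The forecaster thought of N1 attacking C6 from the back side and driving out the bromide. The step drawn here, read from left to right, is a Menshutkin reaction (an amine with an alkyl halide). Partner A is `CCC[N:1](C)C`, which bears N1, and partner B is `C#C[CH2:6][Br:4]`, which bears Br4 and C6.

What would a reader of the structures need to weigh before naming a barrier? The nucleophile comes first. The forecaster judged that the two methyl groups and the linear propyl chain of partner A should leave the lone pair on N1 readily available. The carbon under attack is a primary carbon that bears a terminal alkyne. The forecaster reasoned that the neighbouring triple bond should lower the barrier against that of a plain primary bromide. The forecaster argued that the alkyne should make C6 more electrophilic by its inductive pull. Bromide was thought to be a good leaving group, with a long and polarizable bond to carbon that should stretch readily. The drawn products are a cation and an anion, and both partners are neutral. The forecaster reasoned that charge should separate along the path and that a polar medium should help the transition state.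

What follows from all that for the numbers? The forecaster concluded that the barrier should be the one usual for amines meeting activated primary halides. For the saddle point, the forecaster expected C6-Br4 to be stretched beyond its normal length. The forecaster pictured N1-C6 at a distance still beyond that of the final covalent bond. The forecaster expected a central transition state, since the reaction should run downhill and the nucleophile should be fairly strong.

Each of those claims needs a number before it can stand. How long is C6-Br4 at the saddle point? In the calculation, the path opens with C6-Br4 at 2.02 Å at the reactant end of the path and arrives at C6-Br4 at 2.40 Å at the transition state. The forecast of 2.50 Å for C6-Br4 was 0.10 Å too long, which counts as a hit.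

The same question goes to the other bond: how far is N1-C6 from its finished length? The finished bond stands as N1-C6 at 1.52 Å at the product end of the path, and the optimised structure of the saddle point has N1-C6 at 2.36 Å at the transition state. The forecast of 2.05 Å for N1-C6 was 0.31 Å too short.

Distances are one measure, and a sceptic wants a second: what bonding goes with those distances? The charges are IAO charges and the bond orders are of Wiberg's kind, in the IAO basis, at B3LYP-D3(BJ)/ma-def2-SVP (with p functions on hydrogen). The computed values are N1-C6 with a bond order of 0.24 at the transition state and C6-Br4 with a bond order of 0.53. Set against the two ends of the path, N1-C6 stands at 24% of its change in bond order, and C6-Br4 stands at 42% of its change in bond order. The two forming and breaking bonds have made 33% of their change in bond order on average. Where, then, does the saddle point lie on the path? The blind forecast that the transition state would be central does not hold: the saddle point is early.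

What has happened to the electrons by that point? For Br4 the calculation pairs a charge of -0.14 e on Br4 at the reactant end of the path with a charge of -0.51 e on Br4 at the transition state. On the attacking atom stand a charge of -0.24 e on N1 at the reactant end of the path and a charge of -0.14 e on N1 at the transition state. Counted over whole molecules, partner A has given up 0.26 e of charge at the transition state, and partner B has taken up 0.26 e of charge at the transition state.

Energies come next. Barriers are counted from the complex of the two partners; unless something else is named they are given in electronic energy, in a conductor-like polarizable continuum model of acetonitrile, at ωB97M-V/def2-TZVP//B3LYP-D3(BJ)/ma-def2-SVP (with p functions on hydrogen); the geometries were optimised in that medium too. Which pair of frontier orbitals stands closer, the one from partner A to partner B or the reverse? The gap from the HOMO of partner B to the LUMO of partner A at B3LYP-D3(BJ)/ma-def2-SVP (with p functions on hydrogen), 8.1 eV, is larger than the gap from the HOMO of partner A to the LUMO of partner B at B3LYP-D3(BJ)/ma-def2-SVP (with p functions on hydrogen), 4.2 eV. How much lies between the two ends of the path? The calculation sets down a -29.7 kcal/mol reaction energy in electronic energy between the minima at the two ends of the path at ωB97M-V/def2-TZVP//B3LYP-D3(BJ)/ma-def2-SVP (with p functions on hydrogen) in a conductor-like polarizable continuum model of acetonitrile. What remains to be asked is the height of the climb. The calculation arrives at a barrier of 11.0 kcal/mol in electronic energy above the complex of the two partners at ωB97M-V/def2-TZVP//B3LYP-D3(BJ)/ma-def2-SVP (with p functions on hydrogen) in a conductor-like polarizable continuum model of acetonitrile. The blind forecast of 18.0 kcal/mol for the barrier in electronic energy above the complex of the two partners at ωB97M-V/def2-TZVP//B3LYP-D3(BJ)/ma-def2-SVP (with p functions on hydrogen) in a conductor-like polarizable continuum model of acetonitrile was 7.0 kcal/mol too high.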